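Two bonds change in this reaction, `c1(C2=C[C@@H]3[N:2](C[C@@H](C3)C2)Cc2ccccc2)cc2ccccc2nc1.[CH2:4]([Br:1])C=C>>C=C[CH2:4][N@@+:2]1(Cc2ccccc2)C[C@@H]2CC(c3cnc4ccccc4c3)=C[C@H]1C2.[Br-:1]`: N2-C4 forms and C4-Br1 breaks. In kind, the step is an SN2 attack on an alkyl halide by a tertiary amine. Look at the atoms. In the substrate, N2 carries a benzyl group and two ring carbons; in the allyl bromide, C4 is the methylene carbon that bears Br1. In the product, N2 has four carbon neighbours and a positive formal charge, and Br1 stands alone as bromide. Between the two sides lies one saddle point, and our topic is what "the barrier" of that saddle point means. How high is it? Does the figure change with the kind of energy you quote? And from where do you count it?

We need a convention, and here values are gas-phase electronic energy, measured from the separate molecules, except where stated. Both energies and geometries were computed with a neural network potential, OrbMol v2. For this saddle point the computation shows a barrier of 21.7 kcal/mol, in electronic energy, above the separate molecules. The path started from a single starting conformer.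

Now leave the bare electronic energy and go to free energy. The treatment of low modes after Grimme places each vibration's entropy between that of a harmonic oscillator and that of a free rotor, closer to the rotor the softer the vibration, while zero-point energy and enthalpy stay harmonic. What does this change of kind do here? On the scale of free energy (low modes after Grimme, 1 atm and 298 K), the barrier counted from the separated molecules is 15.2 kcal/mol higher than in electronic energy. The same saddle point now carries a barrier of 36.9 kcal/mol, in free energy, above the isolated molecules.

Next, the zero. Two partners give you two choices: the separated molecules, or the pair they form when they lie together. How far apart are those two zeros? Counting from the complex of the two partners instead of the separated molecules puts 5.9 kcal/mol on the electronic barrier. Computed this way, the saddle point has a barrier of 27.6 kcal/mol, in electronic energy, above the partners' complex. Go to free energy once more, and the pair gives you a barrier of 29.5 kcal/mol, in free energy, above the two partners' complex. The potential was fitted to ωB97M-V in def2-TZVPD.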